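`COC(OC)[C:4](=[O:6])/[CH:8]=[C:3](/C)[O:9][SiH3:5]`

O6-Si5 and O9-Si5 are the two bonds to make and break in `COC(OC)[C:4](=[O:6])/[CH:8]=[C:3](/C)[O:9][SiH3:5]>>COC(OC)/[C:4]([O:6][SiH3:5])=[CH:8]/[C:3](C)=[O:9]`. The step drawn here, read from left to right, is a 1,5-shift of a silyl group between the two oxygens of a silyl enol ether of a 1,3-dicarbonyl compound. On the left, the silicon Si5, with its three hydrogens, is bonded to O9, and O9 is singly bonded to C3. C3 also carries a methyl group and is double-bonded to C8, a carbon with one hydrogen. C8 is singly bonded to C4, a ketone carbon whose oxygen is O6 and whose other substituent is a dimethoxymethyl group. Now the change. O6-Si5 forms and O9-Si5 breaks: Si5 passes from O9 to O6, with one bond made and one lost. C4-C8 rises to a double bond and C8-C3 drops to a single bond. C3-O9 rises to a double bond and O6-C4 drops to a single bond. On the right, C3 is the ketone carbon, with O9 as its oxygen and a methyl group as one substituent. C4 is now the enol ether carbon, bearing O6 and the dimethoxymethyl group, and the silyl group is on O6. Barriers are heights above the reactant at its lowest located minimum; the level is B3LYP-D3(BJ)/def2-SVP throughout, and the kind of energy is electronic; a solvent model enters by single points alone, on the geometries optimised in the gas phase. For this step the calculation gives a barrier of 2.7 kcal/mol in a conductor-like polarizable continuum model of acetonitrile and of 2.4 kcal/mol in the SMD (solvation model based on density) continuum model of acetonitrile; that makes a shift of -0.3 kcal/mol. Across the 171 steps counted in this class, eight of ten shifts lie from -0.3 kcal/mol to -0.2 kcal/mol, around a median of -0.2 kcal/mol; this step, itself counted, lies at the lower edge of that span. Should a further step of the class come up, to get the barrier in the SMD model of acetonitrile, take 0.2 kcal/mol off the one in the conductor-like model of acetonitrile; the margin that goes with the estimate is 0.1 kcal/mol, the farthest that the span runs from its median; the margin is on the shift alone, not on how true either model is. With this step's own numbers the rule reads 2.7 kcal/mol less 0.2 kcal/mol, or 2.5 kcal/mol, while the SMD model of acetonitrile gives 2.4 kcal/mol; the gap, 0.1 kcal/mol, lies inside the margin; had nothing been taken off, 0.3 kcal/mol would lie between the two.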